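`[CH:7]#[N+:5][NH-:6].C[C:2](C)=[CH:4]C(=O)C(F)(F)F`

Five atoms make up the ring in which the bonds change, and we write them on the board in the order they take in the new ring: C7, N5, N6, C2, C4. We put the whole step up as drawn: `[CH:7]#[N+:5][NH-:6].C[C:2](C)=[CH:4]C(=O)C(F)(F)F>>C[C:2]1(C)[NH:6][N:5]=[CH:7][C@@H:4]1C(=O)C(F)(F)F`. The step drawn here, read from left to right, is a 1,3-dipolar cycloaddition of a nitrile imine to an alkene.

Let us read the left side first. In `[CH:7]#[N+:5][NH-:6]`, C7 carries one hydrogen and a triple bond to N5, N5 bears the positive formal charge, and N6 bears the negative one along with its own hydrogen. In `C[C:2](C)=[CH:4]C(=O)C(F)(F)F`, C2 carries two methyl groups and a double bond to C4, and C4 carries one hydrogen and a carbonyl group whose carbon holds a trifluoromethyl group. On the right the same five atoms stand in one ring, C2 keeps its two methyl groups, and C4 keeps its hydrogen and its carbonyl group. Two bonds form, C7-C4 and N6-C2. C4-C2 drops to a single bond, C7-N5 is drawn double on the right, and N5 and N6 carry no formal charge there. At the transition state the carbonyl group on C4 is s-cis, its oxygen on the same side of its bond to C4 as the double bond C4-C2.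

Two terms go up in the corner of the board. Energies are given in electronic energy at B3LYP-D3(BJ)/def2-SVP in the gas phase and a barrier is counted from the complex of the two partners, unless something else is named. By bond order is meant the Wiberg bond order in the IAO basis.

Now we walk along the path, and we ask what the calculation finds at each place we stop. Our eyes go to C7 and C4, and to N6 and C2, the pairs that the two new bonds join: once 24% of the stretch of the path in which the bonds change lies behind, the electronic energy at B3LYP-D3(BJ)/def2-SVP in the gas phase has come to 7.3 kcal/mol above the complex of the two partners; C7-C4 measures 2.52 Å (bond order 0.13), N6-C2 measures 2.31 Å (0.20).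

Where along this stretch does the transition state lie? The transition state is reached at 34% of the stretch of the path in which the bonds change. And how high does it stand? We read an 8.2 kcal/mol barrier at B3LYP-D3(BJ)/def2-SVP in the gas phase, in electronic energy, above the complex of the two partners, and beside it a 9.8 kcal/mol barrier at ωB97M-V/def2-TZVP//B3LYP-D3(BJ)/def2-SVP in the gas phase, in electronic energy, above the complex of the two partners.

How far have the two forming bonds come at that saddle point? At the transition state the two forming bonds stand, on average, at 25% of their change in bond order; under 40% counts as early and over 60% as late, so it is early; the per cent of the stretch measures something else, the place on the way. Along the path the bonds change in one stage.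

We return to C7-C4 and N6-C2: once 97% of the stretch of the path in which the bonds change lies behind, the electronic energy at B3LYP-D3(BJ)/def2-SVP in the gas phase has come to 39.0 kcal/mol below the complex of the two partners; C7-C4 measures 1.66 Å (bond order 0.89), N6-C2 measures 1.56 Å (0.91). From the point at 97% of that stretch the energy has 10.8 kcal/mol yet to fall to the minimum at the product end of the path. The calculation gives a -49.8 kcal/mol reaction energy at B3LYP-D3(BJ)/def2-SVP in the gas phase, in electronic energy, between the minima at the two ends of the path.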